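The step runs `[Pd+:5]([c:1]1c(C(C)C)c2c(O)c(-c3ccccc3)c(S)nc2s1)(<-[OH:4][B-:3]1([c:6]2ccc(cc2)F)OCCO1)<-[P:2](C)(C)C>>[Pd:5](<-[P:2](C)(C)C)([c:1]1c(C(C)C)c2c(c(c(S)nc2s1)-c1ccccc1)O)([c:6]1ccc(cc1)F)<-[OH:4][B:3]1OCCO1`. Begin at the fluorine end of the first structure, where a para-fluorophenyl ring hangs by C6 from B3. B3 also sits in a glycol ester ring through its ring oxygens, which makes it a borate with a formal negative charge. Its last partner is O4, a hydroxy oxygen that gives both electrons to Pd5. That arrow brings us to the metal, which carries a formal positive charge. Past Pd5 lies C1, a thiophene carbon of a fused thienopyridine that bears an isopropyl group, a hydroxy group, a phenyl ring and a thiol. Pd5 carries trimethylphosphine through P2. What happens here is a transmetalation from boron to palladium. The travelling group is the fluorophenyl ring. The bond Pd5-C6 is completed, and C6-B3 is lost. A neural network potential named OrbMol v2 supplied both energies and geometries.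

The drawing leaves several matters open. Does the travelling ring already touch the metal at the start? C6 already touches Pd5 at the start, though the drawing shows no bond between the two. How far has the transfer gone at the transition state? Pd5-C6 passes from 2.41 Å in the first minimum to 2.15 Å at the saddle point and to 2.05 Å in the second minimum. C6-B3 is 1.64 Å in the first minimum and 1.99 Å in the transition state. Which atoms face each other across the metal there? At the saddle point C6 stands opposite P2, and O4 opposite C1. What becomes of the boron centre as it gives up its ring? The total of the angles between the oxygens at B3 goes from 324° in the first minimum to 341° at the transition state and to 360° in the second minimum. And how do the bonds that stay on the metal respond? Pd5-P2 measures 2.29 Å in the transition state, against 2.23 Å in the first minimum and 2.35 Å in the second minimum. Pd5-O4 moves from 2.12 Å in the first minimum to 2.15 Å at the saddle point. At the transition state Pd5-C1 is 1.98 Å; it is 1.97 Å in the first minimum and 1.97 Å in the second minimum. The angle C1-Pd5-O4 reads 172° at the saddle, against 177° in the first minimum and 175° in the second minimum.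

The potential mimics ωB97M-V/def2-TZVPD. The energies complete the walk. Barriers start from the first minimum, in gas-phase electronic energy. The transfer requires a climb of 11.0 kcal/mol to the saddle point. The barrier rests on a single starting conformer. The step ends 1.8 kcal/mol below its start. The second minimum faces 12.8 kcal/mol for the reverse step. This is a single step of the cycle, from a complex treated as already formed.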